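`Cl[C:3]([CH:9]=[CH2:7])=[CH2:5].CO/[CH:6]=[CH:8]/C=O`

The bonds to be made are C7-C8 and C5-C6, and the drawing to read them from is `Cl[C:3]([CH:9]=[CH2:7])=[CH2:5].CO/[CH:6]=[CH:8]/C=O>>CO[C@@H:6]1[CH2:5][C:3](Cl)=[CH:9][CH2:7][C@H:8]1C=O`. As drawn, from left to right, this step is a Diels-Alder reaction. One partner, `[CH2:7]=[CH:9][C:3](=[CH2:5])Cl`, is the diene: a chain of four carbons, C5, C3, C9 and C7, with double bonds at C3-C5 and C7-C9. C5 and C7 are its methylene ends, C9 carries one hydrogen, and C3 carries a chlorine. The other partner, `CO/[CH:6]=[CH:8]/C=O`, is the dienophile, with its double bond at C8-C6. A methoxy group sits on C6 and a formyl group on C8, drawn trans across that double bond, and each of these two carbons also carries one hydrogen. C3-C5 drops to a single bond, C7-C9 drops to a single bond, and C8-C6 drops to a single bond. C9-C3 rises to a double bond. New in the product is a six-membered carbon ring with its double bond at C9-C3, where C3 bears the chlorine. C5 and C7 are now ring methylenes, and C6 and C8 are neighbouring stereocentres bearing the methoxy and formyl groups. In this class two molecules meet at the saddle point; its barriers here are measured from the separated molecules, at B3LYP-D3(BJ)/def2-SVP, gas phase, on that level's own geometries and harmonic frequencies. The zero-point energy is the vibrational energy left at absolute zero; the saddle point's share less the starting point's is added to the electronic barrier. This step's barrier: 17.2 kcal/mol in electronic energy, 18.6 kcal/mol with zero-point energy; the correction is +1.4 kcal/mol. 3,922 steps of the class are counted: their median correction is +1.7 kcal/mol, and four of five run from +1.3 kcal/mol to +2.1 kcal/mol; this step's correction lies inside that range. To estimate a further step of this class, add 1.7 kcal/mol to its electronic barrier and expect to be within 0.4 kcal/mol, as for at least four in five counted steps. For this step the sum is 18.9 kcal/mol, the computed barrier 18.6 kcal/mol: a gap of 0.3 kcal/mol, inside the margin. B3LYP-D3(BJ)/def2-SVP puts this step's electronic barrier too low: on the same geometries ωB97M-V/def2-TZVP gives 24.2 kcal/mol.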